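Student: How do I think through this step, `c12n(ccc([C:5]([CH3:9])([O:7][C:1](=[O:8])C)C)n2)c(-c2cc(c(cc2)F)-c2ccncc2C#N)cn1>>C[C:1](=[O:7])[OH:8].[C:5](C)(=[CH2:9])c1nc2n(c(-c3cc(-c4c(cncc4)C#N)c(cc3)F)cn2)cc1`, from the structures alone?

Tutor: Begin with the groups on the reacting atoms. C5 carries four groups: a methyl group, the fused nitrogen ring system, the methyl carbon C9 and the acetate oxygen O7. C9 bears H9, the hydrogen that moves. O7 is bonded to C1, and C1 also bears the carbonyl oxygen O8 and a methyl group.

This is a loss of acetic acid from an acetate.

Now compare the two sides as drawn. O8-H9 forms, while O7-C5 and C9-H9 break. That makes one bond formed and two broken. C5-C9 turns into a double bond. C1-O7 turns into a double bond as well, and C1-O8 becomes a single bond.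

This leaves several open questions. How long are the breaking bonds at the transition state, and how close is H9 to O8? What are the bond orders there? How large is the barrier, and where do the products lie?

Take the two breaking bonds in the reactant: there is an O7-C5 distance of 1.46 Å at the reactant end and a C9-H9 distance of 1.09 Å at the path's start. The transition state shows 1.40 Å for O8-H9 and 2.15 Å for O7-C5 and 1.26 Å for C9-H9. For the new bond in the acetic acid, there is an O8-H9 distance of 0.99 Å at the end of the path.

Next, the bonds themselves: GFN2-xTB gave the bond orders, of Wiberg's kind. The calculation gives a bond order of 0.22 for O7-C5 at the saddle, a bond order of 0.52 for C9-H9 and a bond order of 0.29 for O8-H9. Around C1 and C5, the optimised structure has a bond order of 1.43 for C1-O8, a bond order of 1.49 for C1-O7 and a bond order of 1.36 for C5-C9.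

That brings us to the energies: barriers start from the reactant-side minimum, as gas-phase free energy (low modes treated after Grimme, at 298 K and 1 atm). A neural network potential named OrbMol v2 produced the coordinates and energies. The potential was trained to match ωB97M-V with def2-TZVPD. A small network taught on like steps at the potential's target DFT level corrected the electronic energies. For this step the calculation finds a 42.7 kcal/mol barrier. The products come with a 4.2 kcal/mol reaction energy between the two end minima, the products staying together as one complex. The barrier rests on one starting conformer. Not drawn is a hydrogen bond at the end, from the former H9 to a ring nitrogen. The correction enters the electronic energy only, and the thermal terms are the potential's own.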